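A: The forecaster could see the structures, the bonds that change, the level and the medium. It saw no number of the calculation.

B: Then show me what it saw.

A: The step as drawn is `C(C[N:5](Cc1nonc1C)[C@@H]1CCCc2c1cnn2-c1ccc(cc1)C(C)(C)C)C[CH2:8][Br:2]>>c12c([C@@H](CCC1)[N+:5]1([CH2:8]CCC1)Cc1nonc1C)cnn2-c1ccc(C(C)(C)C)cc1.[Br-:2]`. The drawing shows a displacement of bromide by an amine of the same chain, which closes a ring. C8 bears Br2 at the tip of the chain on N5. N5-C8 forms and C8-Br2 breaks. The drawn product holds a five-membered ring with a positive nitrogen, and bromide stands apart as the anion.

B: What did it make of the charges?

A: The forecaster reasoned that a neutral molecule would give a cation and an anion, and that such charge separation should be costly in the gas phase. It expected only the attraction between the nascent ammonium centre and the departing bromide to help.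

B: And what should ease the step?

A: Bromide was thought to be a good leaving group. The forecaster judged the nitrogen a good donor and C8 open to attack. Closing a five-membered ring should help too.

B: What should oppose it?

A: The forecaster argued that the substituents on the nitrogen would slightly weaken it as a nucleophile. It reasoned that the short tether would bend the approach away from a straight line.

B: And the look of the transition state?

A: The forecaster reasoned that it should lie late in the gas phase. It expected the carbon-bromine bond to be stretched with ionic character and the forming nitrogen-carbon bond to be well developed.

B: Now the calculation.

A: Both geometries and energies were produced by OrbMol v2, which is a neural network potential. The scale is gas-phase free energy (Grimme's treatment of low modes, 298 K, 1 atm), from the starting minimum.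

B: How high is the step?

A: The ring closure comes out with a barrier that comes to 29.8 kcal/mol. The blind guess of 24.0 kcal/mol for the barrier turned out 5.8 kcal/mol too low. The barrier is that of one initial conformer.

B: And between the two sides?

A: Next comes a reaction energy that comes to 16.1 kcal/mol between the path's two minima, where the products stay together as an ion pair.

B: What of the two bonds at the saddle point?

A: GFN2-xTB yielded the bond orders, of Wiberg's kind. The saddle point shows a bond order of 0.34 for N5-C8 at the transition state beside a bond order of 0.54 for C8-Br2.

B: What are the lengths for C8-Br2?

A: The reactant has C8-Br2 of length 1.95 Å at the reactant end, and the saddle point has C8-Br2 measuring 2.51 Å at the saddle. The forecast of 2.55 Å for C8-Br2 was 0.04 Å too long.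

B: And for N5-C8?

A: The product has N5-C8 measuring 1.52 Å at the product end, and the saddle point has N5-C8 of length 2.02 Å at the transition state. The forecast of 2.05 Å for N5-C8 ended up 0.03 Å too long. The potential aims to copy ωB97M-V/def2-TZVPD. The reaction energy is uphill only because nothing solvates the ions in the gas phase: in a polar solvent such a ring closure runs downhill, to the ammonium salt.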